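`FC(F)[CH2:8][OH:4].C1C[C:3](=[O:6])C1`

What happens to the barrier when the group on C8 of an alcohol that passes two hydrogens to a ketone is changed from difluoromethyl to methoxymethyl? The difluoromethyl member is drawn as `FC(F)[CH2:8][OH:4].C1C[C:3](=[O:6])C1>>FC(F)[CH:8]=[O:4].C1C[CH:3]([OH:6])C1`. The methoxymethyl member starts from `COC[CH2:8][OH:4]` and the same ketone, `[O:6]=[C:3]1CCC1`, and ends in `COC[CH:8]=[O:4]` and the alcohol `[OH:6][CH:3]1CCC1`. The change sits directly on C8, a reacting atom that carries H8 and O4: in one member C8 bears a carbon with two fluorines, in the other a carbon bearing a methoxy group. H8-C8 and O4-H4 break, H8-C3 and H4-O6 form, C8-O4 rises to a double bond and C3-O6 drops to a single bond. Neither the fluorines nor the ether oxygen take part in these bond changes.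

The forecaster reasoned that H8 would depart with its electron pair and leave partial positive character on C8. It expected the difluoromethyl group to pull electron density from that carbon-hydrogen bond and to make H8 less hydridic. It thought that group would also destabilize the positive character on C8. The forecaster argued that the ether oxygen of the methoxymethyl group would pull only mildly from its place one carbon removed from C8. It concluded that the methoxymethyl alcohol should reach the transition state more easily, and it guessed a size for the gap between the two barriers.

Energies are given in electronic energy at ωB97M-V/def2-TZVP//B3LYP-D3(BJ)/def2-SVP in the gas phase and a barrier is counted from the separated molecules, unless something else is named. On the order of the two barriers, the blind forecast that the methoxymethyl member would have the lower barrier holds: the barrier in electronic energy above the separated molecules at ωB97M-V/def2-TZVP//B3LYP-D3(BJ)/def2-SVP in the gas phase for the difluoromethyl member, 34.6 kcal/mol, is higher than that for the methoxymethyl member, 31.8 kcal/mol. In the calculation, the barrier in electronic energy above the separated molecules at ωB97M-V/def2-TZVP//B3LYP-D3(BJ)/def2-SVP in the gas phase of the methoxymethyl member lies 2.8 kcal/mol below that of the difluoromethyl member. For the size of that difference, the blind forecast of 3.0 kcal/mol for the gap by which the methoxymethyl member would lie below the other, both barriers taken in electronic energy above the separated molecules at ωB97M-V/def2-TZVP//B3LYP-D3(BJ)/def2-SVP in the gas phase, came out 0.2 kcal/mol too large, which counts as a hit.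

The transition states come next, taken bond by bond outward from C8. By bond order is meant the Wiberg bond order in the IAO basis, at B3LYP-D3(BJ)/def2-SVP. At the hydrogen that leaves C8, H8-C8 and H8-C3 are about equally far along at the transition state of the difluoromethyl member, and at the transition state of the methoxymethyl member, H8-C8 and H8-C3 are about equally far along. The two members are about the same in the H8-C3 distance, the H8-C8 distance, the mean share of their change in bond order that the four forming and breaking bonds have made and the synchronicity, all at the transition state.

The other moving hydrogen is H4, held between O4 and O6. On the oxygen that receives it, H4-O6 at the transition state of the difluoromethyl member, 1.13 Å, is shorter than that bond at the transition state of the methoxymethyl member, 1.17 Å. At O4, the oxygen that gives it up, O4-H4 at the transition state of the difluoromethyl member, 1.27 Å, is longer than that bond at the transition state of the methoxymethyl member, 1.22 Å. Within each member, H4-O6 and O4-H4 are about equally far along at the transition state of the difluoromethyl member, and H4-O6 and O4-H4 are about equally far along at the transition state of the methoxymethyl member. For the position along the path, the transition state is central in both members.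

Where the step ends is the remaining question, and the reaction energy in electronic energy between the separate, relaxed molecules of the two sides at ωB97M-V/def2-TZVP//B3LYP-D3(BJ)/def2-SVP in the gas phase for the methoxymethyl member, 8.7 kcal/mol, is lower than that for the difluoromethyl member, 12.7 kcal/mol. Finally, the barrier in electronic energy above the separated molecules at B3LYP-D3(BJ)/def2-SVP in the gas phase for the difluoromethyl member, 24.8 kcal/mol, is higher than that for the methoxymethyl member, 23.0 kcal/mol.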